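Which groups sit on the reacting atoms, and on the atoms next to them? The reaction as drawn holds the answer: `CCC[C@@H:6]([CH:9]=[CH2:1])[N+:8](C)(C)[O-:5]>>CCC/[CH:6]=[CH:9]/[CH2:1][O:5][N:8](C)C`.

The step drawn here, read from left to right, is a [2,3]-Meisenheimer rearrangement of an allylic amine oxide.

What does the reactant carry? C6 is a stereocentre, and it bears a hydrogen, a propyl chain, N8 and a vinyl group built from C9 and C1. C1 is the terminal methylene of that vinyl group. N8 bears C6, two methyl groups and O5, and it has a formal positive charge. O5 is bound to N8 alone and has a formal negative charge.

Which bonds change? C1-O5 forms and C6-N8 breaks. C1-C9 drops to a single bond, and C9-C6 rises to a double bond.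

What is new in the product `CCC/[CH:6]=[CH:9]/[CH2:1][O:5][N:8](C)C`? O5 now bears C1, which has become a methylene group beside the new double bond. C6 and C9 each bear one hydrogen on that double bond, drawn with the propyl chain and C1 on opposite sides. C6 is a stereocentre no longer, N8 is a neutral amine nitrogen, and the molecule has no formal charges.

Measured from the reactant at its lowest located minimum, the two barriers share one level, B3LYP-D3(BJ)/def2-SVP in the gas phase, which also gave geometries and harmonic frequencies; in this class one molecule passes through the saddle point.

To the electronic barrier is added the change in zero-point energy, the energy that a molecule's vibrations keep even at absolute zero.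

In electronic energy the barrier is 10.5 kcal/mol, with zero-point energy 9.2 kcal/mol: this step's correction comes to -1.3 kcal/mol.

The median of the corrections over 91 counted steps of this class is -1.5 kcal/mol; between -1.9 kcal/mol and -0.9 kcal/mol lie four of five; the step told here lies inside that range.

The class's lesson for a further step: electronic barrier less 1.5 kcal/mol for the barrier with zero-point energy; a margin of 0.6 kcal/mol covered at least four in five counted steps.

10.5 kcal/mol less 1.5 kcal/mol leaves 9.0 kcal/mol; computed: 9.2 kcal/mol; the gap, 0.2 kcal/mol, lies inside the margin. B3LYP-D3(BJ)/def2-SVP puts this step's electronic barrier too low: on the same geometries ωB97M-V/def2-TZVP gives 21.1 kcal/mol.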